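`CC(=O)O[C@@H:2]1[CH2:9][CH:6]=[N:8]1`

C9-C2 breaks, C9-C6 rises to a double bond, N8-C2 rises to a double bond, and C6-N8 drops to a single bond: these four changes make up the whole of `CC(=O)O[C@@H:2]1[CH2:9][CH:6]=[N:8]1>>CC(=O)O/[CH:2]=[N:8]\[CH:6]=[CH2:9]`. The reactant, `CC(=O)O[C@@H]1CC=N1`, is a four-membered ring of three carbons and one nitrogen, with one double bond in the ring, between carbon and nitrogen. With its labels it is written `CC(=O)O[C@@H:2]1[CH2:9][CH:6]=[N:8]1`. Going round the ring, C2 is joined to C9, C9 to C6, C6 to N8, and N8 back to C2. C2 is the saturated ring carbon on nitrogen; it carries one hydrogen and an acetoxy group, attached through the single-bonded oxygen of the ester, and it is the one stereocentre of the reactant. C9 is a methylene group between C2 and C6. C6 carries one hydrogen, and N8 carries no group outside the ring. The acetoxy group is the only substituent on the ring, and its carbonyl and methyl group stand outside the bonds that change. The product, `C=C/N=C\OC(C)=O`, labelled `CC(=O)O/[CH:2]=[N:8]\[CH:6]=[CH2:9]`, is an open chain that runs C2, N8, C6, C9, with nitrogen in its interior and a double bond at each end. C9 is now a terminal methylene group, and with C6 it forms a vinyl group on N8. C2 keeps its hydrogen and its acetoxy group and has become the carbon of an imine. As drawn, the acetoxy group and the vinyl group stand on the same side of that carbon-nitrogen double bond. Reactant and product are isomers, and every hydrogen stays on the carbon that carried it in the ring.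

A card of this reaction's class is counted over 44 reactions that we have computed ourselves, each with a path that joins its two ends; each is, as drawn, a four-electron ring opening of a 1-azetine; all of them are computed here along the path that forms the new carbon-nitrogen double bond in the (Z) form, and start from a 1-azetine with a group at position 4, the saturated carbon on nitrogen. A barrier counts from the minimum at the reactant end of the path; all energies are electronic, at ωB97M-V/def2-TZVP//B3LYP-D3(BJ)/def2-SVP in the gas phase. The card's median barrier is 39.2 kcal/mol, and eight of ten of its barriers lie between 35.7 kcal/mol and 42.9 kcal/mol. As an estimate for a member left out, the median of the others has a mean absolute error of 1.9 kcal/mol; for 68% of the members it lies within two kcal/mol. Made without this reaction, the estimate is 39.2 kcal/mol. Calculated, the barrier is 43.1 kcal/mol. That lies over the upper end of the span of the card's middle eight tenths. At 3.9 kcal/mol too low, the estimate's miss is larger than the card's mean error of 1.9 kcal/mol. At the saddle point, C9-C2 measures 2.13 Å to 2.17 Å in eight of ten of the card's reactions, 2.16 Å by the card's estimate and 2.14 Å in the calculation. The saddle point is central, judged by how far the bond changes have come.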